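Which bonds change, and between which atoms, in `CC(=O)[CH:2]=[N+:6]=[N-:1].C/[N:4]=[CH:9]/CCC#N>>CC(=O)[C@@H:2]1[N:6]=[N:1][N:4](C)[C@H:9]1CCC#N`, and what margin does the barrier of this step leave for a further reaction of the class? The ring of atoms in which the bonds change has five members at the saddle point: C2, N6, N1, N4 and C9. The step drawn here, read from left to right, is a 1,3-dipolar cycloaddition of a diazo compound to an imine.

The diazo compound carries an acetyl group on C2, a carbon that also bears one hydrogen. C2 is double-bonded to N6, and N6 is double-bonded to the terminal N1. N6 carries the formal positive charge and N1 the formal negative charge. The imine has a double bond between N4 and C9. N4 bears a methyl group. C9 bears one hydrogen and a chain of two methylene units that ends in the cyano group.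

Two bonds form. C2-C9 joins the carbon of the diazo unit to the carbon of the imine, and N1-N4 joins the terminal nitrogen of the diazo unit to the nitrogen of the imine. C2-N6 drops to a single bond, and C9-N4 drops to a single bond. As drawn, N6 and N1 are joined by a double bond on both sides of the arrow.

The product is a five-membered ring with no formal charges, closed by the new bonds C2-C9 and N1-N4. N4 is now a ring nitrogen with three single bonds, and C2 and C9 are drawn as stereocentres, each bearing one hydrogen.

B3LYP-D3(BJ)/def2-SVP, gas phase, for energies, geometries and harmonic frequencies alike; in this class two molecules meet at the saddle point, and both barriers count from the separated molecules. Zero-point energy is what a molecule's vibrations keep at absolute zero; a barrier takes in its change from starting point to saddle point. This reaction's barrier: 21.1 kcal/mol in electronic energy, 22.5 kcal/mol with zero-point energy; the correction is +1.4 kcal/mol. Four in five of 54 counted reactions of the class show a correction from +1.2 kcal/mol to +2.1 kcal/mol, median +1.7 kcal/mol. Among these reactions a correction of +1.7 kcal/mol brought the electronic barrier to the one with zero-point energy, within a margin of 0.5 kcal/mol, in at least four cases in five. Here: 22.8 kcal/mol by the sum, 22.5 kcal/mol by the calculation: 0.3 kcal/mol apart, inside the margin.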